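Student: When somebody quotes the barrier of this rearrangement, which number is meant?

Tutor: Start with the drawing, `CO[C:2]([O:6][C@H:3](Cl)[CH:9]=[CH2:1])=[CH2:4]`. C2 carries a methoxy group, the terminal methylene C4 and the oxygen O6. O6 is bonded to C3, and C3 bears a chlorine and the vinyl group made of C9 and C1. Going to `CO[C:2](=[O:6])[CH2:4][CH2:1]/[CH:9]=[CH:3]\Cl`, C4-C1 forms and O6-C3 breaks. C2-O6 rises to a double bond and C3-C9 rises to a double bond, while C4-C2 drops to a single bond and C9-C1 drops to a single bond. At the transition state the reacting atoms form a ring of six atoms, a chair.

A forecaster who saw only the structures expected a strongly favourable reaction energy. The forecaster reasoned that an alkene and an acetal-type carbon-oxygen single bond are traded for a strong carbonyl and a carbon-carbon single bond. It thought that moving the chlorine to a vinylic carbon, cis to the chain, would take a little of that back. For the barrier the forecaster reasoned from the parent allyl vinyl ether shift, and it expected the methoxy group on C2 to bring the value down by donating into the forming carbonyl. The chlorine on C3 was expected to pull inductively and donate through its lone pairs in rough balance.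

Now a convention is needed: energies are given in electronic energy at ωB97M-V/def2-TZVP//B3LYP-D3(BJ)/def2-SVP in the gas phase, unless something else is named, and a barrier is counted from the reactant at its lowest located minimum. For the energy change between the two sides the calculation finds a reaction energy of -35.8 kcal/mol in electronic energy between the separate, relaxed molecules of the two sides at ωB97M-V/def2-TZVP//B3LYP-D3(BJ)/def2-SVP in the gas phase. On that quantity, the blind forecast of -27.0 kcal/mol for the reaction energy in electronic energy between the separate, relaxed molecules of the two sides at ωB97M-V/def2-TZVP//B3LYP-D3(BJ)/def2-SVP in the gas phase lies 8.8 kcal/mol over the calculated value. The saddle point stands at a 29.7 kcal/mol barrier in electronic energy above the reactant at its lowest located minimum at ωB97M-V/def2-TZVP//B3LYP-D3(BJ)/def2-SVP in the gas phase. The blind forecast of 25.0 kcal/mol for the barrier in electronic energy above the reactant at its lowest located minimum at ωB97M-V/def2-TZVP//B3LYP-D3(BJ)/def2-SVP in the gas phase lies 4.7 kcal/mol under the calculated value.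

The starting point of the count is the next thing to look at. The same saddle point also shows a 23.7 kcal/mol barrier in electronic energy above the minimum at the reactant end of the path at ωB97M-V/def2-TZVP//B3LYP-D3(BJ)/def2-SVP in the gas phase.

Then the level of theory can be exchanged on fixed geometries: with the saddle point and the minima on both sides kept as optimised at B3LYP-D3(BJ)/def2-SVP, the barrier in electronic energy above the reactant at its lowest located minimum in the gas phase comes to 24.1 kcal/mol at B3LYP-D3(BJ)/def2-SVP, 26.8 kcal/mol at B3LYP/6-31G(d), 23.6 kcal/mol at B3LYP-D3(BJ)/6-31G(d), 29.9 kcal/mol at M06-2X/6-31G(d) and 29.7 kcal/mol at ωB97M-V/def2-TZVP. Against the geometry's own level, going from B3LYP-D3(BJ)/def2-SVP to B3LYP/6-31G(d)//B3LYP-D3(BJ)/def2-SVP, in electronic energy in the gas phase, raises the barrier, counted from the reactant at its lowest located minimum, by 2.6 kcal/mol. With the dispersion term kept, going from B3LYP-D3(BJ)/def2-SVP to B3LYP-D3(BJ)/6-31G(d)//B3LYP-D3(BJ)/def2-SVP, in electronic energy in the gas phase, moves the barrier, counted from the reactant at its lowest located minimum, by 0.6 kcal/mol, which counts as about the same. For the remaining functional, going from B3LYP-D3(BJ)/def2-SVP to M06-2X/6-31G(d)//B3LYP-D3(BJ)/def2-SVP, in electronic energy in the gas phase, raises the barrier, counted from the reactant at its lowest located minimum, by 5.8 kcal/mol.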